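The bonds to be made and broken can be read from the reaction as drawn: `O[CH-:5][NH+:2]=[C:7]1CC1.C[CH3:9]>>C[CH2:9][CH:5](O)[NH:2][CH:7]1CC1`. The class of this step gathers steps that start from two molecules, drawn from a public data set and recomputed at one level, in each of which, as here, a carbon-carbon bond forms, a carbon-hydrogen bond forms, a carbon-hydrogen bond breaks and a carbon-nitrogen double bond becomes a single bond. The class takes in which changing bonds share an atom and leaves out all else in a structure; in size the members go up to 10 non-hydrogen atoms. Two bonds have to form, C5-C9 and C7-H9, and one has to break, C9-H9. One partner is ethane, whose labelled carbon C9 carries a methyl group, the hydrogen H9 and two further hydrogens. The other partner is neutral overall but is drawn with two formal charges on adjacent atoms, minus on C5 and plus on N2. C5 bears a hydroxyl group and one hydrogen, along with its bond to N2. N2 bears one hydrogen and is doubly bonded to C7. C7 belongs to a three-membered ring, whose other two members are methylene carbons, and it carries no hydrogen as drawn. C5 and C7 each stand one bond from N2, so the two new bonds arise at the two ends of a three-atom chain. The atoms of the breaking bond part towards those two ends, C9 to C5 and H9 to C7. The product has an ethyl group on C5 and a hydrogen on C7, and every atom in it is formally uncharged. Both barriers count from the separated molecules, at B3LYP-D3(BJ)/def2-SVP in the gas phase, with geometries and harmonic frequencies of that level; in this class two molecules meet at the saddle point. Zero-point energy is what a molecule's vibrations keep at absolute zero; a barrier takes in its change from starting point to saddle point. -1.5 kcal/mol: that is the correction of this step, whose barrier is 19.4 kcal/mol in electronic energy and 17.9 kcal/mol with zero-point energy. Four in five of 64 counted steps of the class show a correction from -1.6 kcal/mol to -0.2 kcal/mol, median -0.9 kcal/mol; this step's correction lies inside that range. With 0.9 kcal/mol taken off, the electronic barrier met the barrier with zero-point energy within 0.7 kcal/mol in at least four of five counted steps; the same serves for a further step of the class. On this step the rule predicts 18.5 kcal/mol, the calculation finds 17.9 kcal/mol, 0.6 kcal/mol away, inside the margin.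

How often such an estimate holds was counted on some computed cases of the class; for further cases it may hold less often.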